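`C[N:2]=[N+:4]=[N-:9].CCOC(=O)[CH:8]=[C:3](C)C`

Read the drawing before anything else: C8 carries the ester group and one hydrogen, C3 carries two methyl groups, N2 carries a methyl group, N4 stands in the middle of the azide and N9 is its bare end: `C[N:2]=[N+:4]=[N-:9].CCOC(=O)[CH:8]=[C:3](C)C>>CCOC(=O)[C@H:8]1[N:9]=[N:4][N:2](C)[C:3]1(C)C`. N2-C3 and N9-C8 are the two bonds that form. C3-C8 drops to a single bond, and N2-N4 drops to a single bond. The product ring has five atoms: C3, C8, N9, N4 and N2.

The step drawn here, read from left to right, is a 1,3-dipolar cycloaddition of an azide to an alkene.

The forecaster reasoned that conjugation to the ester would make C3 electron poor. It reasoned that N2 would be the natural partner for that carbon and that this pairing should lower the barrier compared with an unactivated alkene. The forecaster expected a penalty at C3 from the two methyl groups there and from the methyl group on N2. That penalty should more than cancel the gain from the ester, so the barrier should stand above that of a simple azide with a monosubstituted acrylate.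

For the energy of the whole step, the forecaster reasoned that the ester would lose its conjugation with the alkene. It thought that a ring carbon bearing no hydrogen beside a methylated nitrogen would trim the energy released. The forecaster judged that swapping two pi bonds for two sigma bonds in a five-membered ring should still be clearly downhill.

Time to see what the calculation says. What follows is electronic energy at ωB97M-V/def2-TZVP on geometries from B3LYP-D3(BJ)/def2-SVP in the gas phase, with each barrier counted from the separated molecules, wherever nothing else is named. For the saddle point of this step the calculation has an 18.3 kcal/mol barrier above the separated molecules, in electronic energy at ωB97M-V/def2-TZVP//B3LYP-D3(BJ)/def2-SVP in the gas phase. The blind forecast of 24.0 kcal/mol for the barrier in electronic energy above the separated molecules at ωB97M-V/def2-TZVP//B3LYP-D3(BJ)/def2-SVP in the gas phase was 5.7 kcal/mol too high.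

The separated molecules are one starting point, and the complex of the two partners is another. The climb from there is a 24.5 kcal/mol barrier above the complex of the two partners, in electronic energy at ωB97M-V/def2-TZVP//B3LYP-D3(BJ)/def2-SVP in the gas phase. Now the same question for the method that made the geometries. Counted from the complex of the two partners the barrier in electronic energy at B3LYP-D3(BJ)/def2-SVP in the gas phase is 8.3 kcal/mol higher than counted from the separated molecules. Keep basis-set superposition in mind: with a double-zeta basis, partners that sit close use each other's basis functions, so the complex and the saddle point both come out a few kcal/mol too low relative to the separated molecules.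

Next, keep the structures and swap the method. Keeping the structures of the saddle point and of the minima on both sides as B3LYP-D3(BJ)/def2-SVP gave them, the barrier in electronic energy above the separated molecules in the gas phase is 12.9 kcal/mol at B3LYP-D3(BJ)/def2-SVP, 12.6 kcal/mol at B3LYP-D3(BJ)/6-31G(d), 20.8 kcal/mol at M06-2X/def2-TZVP, 12.8 kcal/mol at PBE0-D3(BJ)/def2-SVP and 18.3 kcal/mol at ωB97M-V/def2-TZVP. Each change deserves a line of its own in these notes. Going from B3LYP-D3(BJ)/def2-SVP to M06-2X/def2-TZVP//B3LYP-D3(BJ)/def2-SVP, in electronic energy in the gas phase, raises the barrier, counted from the separated molecules, by 7.9 kcal/mol. Likewise, going from B3LYP-D3(BJ)/def2-SVP to B3LYP-D3(BJ)/6-31G(d)//B3LYP-D3(BJ)/def2-SVP, in electronic energy in the gas phase, moves the barrier, counted from the separated molecules, by 0.3 kcal/mol: the two values count as about the same. And going from B3LYP-D3(BJ)/def2-SVP to PBE0-D3(BJ)/def2-SVP//B3LYP-D3(BJ)/def2-SVP, in electronic energy in the gas phase, moves the barrier, counted from the separated molecules, by 0.1 kcal/mol: the two values count as about the same.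

Solvent comes last, one medium at a time. At B3LYP-D3(BJ)/def2-SVP, in electronic energy, a conductor-like polarizable continuum model of acetonitrile in place of the gas phase moves the barrier, counted from the separated molecules, by 0.9 kcal/mol: the two values count as about the same. Also, at B3LYP-D3(BJ)/def2-SVP, in electronic energy, the SMD (solvation model based on density) continuum model of acetonitrile in place of the gas phase moves the barrier, counted from the separated molecules, by 0.2 kcal/mol: the two values count as about the same. Now the other medium. At B3LYP-D3(BJ)/def2-SVP, in electronic energy, a conductor-like polarizable continuum model of toluene in place of the gas phase moves the barrier, counted from the separated molecules, by 0.6 kcal/mol: the two values count as about the same. Also, at B3LYP-D3(BJ)/def2-SVP, in electronic energy, the SMD (solvation model based on density) continuum model of toluene in place of the gas phase moves the barrier, counted from the separated molecules, by 0.5 kcal/mol: the two values count as about the same.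

That leaves where the step leads, once the triazoline ring is closed. The path ends with a reaction energy that comes to -13.5 kcal/mol between the minima at the two ends of the path, in electronic energy at B3LYP-D3(BJ)/def2-SVP in the gas phase. The calculation also has a reaction energy that comes to -20.3 kcal/mol between the minima at the two ends of the path, in electronic energy at ωB97M-V/def2-TZVP//B3LYP-D3(BJ)/def2-SVP in the gas phase. The step has a reaction energy that comes to -27.1 kcal/mol between the separate, relaxed molecules of the two sides, in electronic energy at ωB97M-V/def2-TZVP//B3LYP-D3(BJ)/def2-SVP in the gas phase. The blind forecast of -21.0 kcal/mol for the reaction energy in electronic energy between the separate, relaxed molecules of the two sides at ωB97M-V/def2-TZVP//B3LYP-D3(BJ)/def2-SVP in the gas phase was 6.1 kcal/mol too high.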